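Student: Where do the new bonds go when these two molecules join, and how high is the barrier?

Tutor: Let us begin at the reactant end of the path, where every bond still stands as drawn: `C[C:4]1=[N+:6]([O-:9])CCC1.c1coc([C:1]#[CH:2])c1>>C[C@:4]12CCC[N:6]1[O:9][CH:2]=[C:1]2c1ccco1`. The step drawn here, read from left to right, is a 1,3-dipolar cycloaddition of a nitrone to an alkyne.

Take the left partner. It is a ring of five atoms: C4, N6 and three methylene carbons. C4 carries a methyl group and a double bond to N6. N6 bears a formal positive charge, and O9, attached to N6, bears a formal negative charge. The right partner has a furan ring on C1, and C1 is joined by a triple bond to C2, which carries a hydrogen.

Now compare the two sides of the arrow. Two bonds form: C4-C1 and O9-C2. A new ring closes through C4, N6, O9, C2 and C1. C4-N6 drops to a single bond, and C1-C2 drops from a triple to a double bond. On the right of the arrow, N6 and O9 carry no formal charge, and O9 bridges N6 and C2. The furan ring still stands on C1 and the methyl group on C4. The drawn product has two rings of five atoms that share C4-N6.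

Those are the structures; now for the energies and bond orders along the path. Unless the sentence names something else, read every energy as electronic energy at B3LYP-D3(BJ)/def2-SVP in the gas phase and every barrier as measured from the complex of the two partners. By bond order is meant the Wiberg bond order in the IAO basis.

Look at the pair C4 and C1 and the pair O9 and C2: at 24% of the stretch of the path in which the bonds change, the electronic energy at B3LYP-D3(BJ)/def2-SVP in the gas phase is 13.5 kcal/mol above the complex of the two partners, with C4-C1 at 2.55 Å (bond order 0.11), O9-C2 at 2.17 Å (0.19).

Where does the transition state lie? The transition state comes at 42% of the stretch of the path in which the bonds change.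

How high is the barrier? The calculation gives a barrier of 16.6 kcal/mol above the complex of the two partners, in electronic energy at B3LYP-D3(BJ)/def2-SVP in the gas phase. Right beside it stands a barrier of 19.3 kcal/mol above the complex of the two partners, in electronic energy at ωB97M-V/def2-TZVP//B3LYP-D3(BJ)/def2-SVP in the gas phase.

Is this transition state early or late? Early or late is judged here by the bond orders: on average the two forming bonds have come 32% of their way at the transition state (early under 40%, late over 60%), which makes it early; the place on the way, in per cent of the stretch, is a second measure. Along the path the bonds change in one stage.

Turn again to C4-C1 and O9-C2: at 77% of the stretch of the path in which the bonds change, the electronic energy at B3LYP-D3(BJ)/def2-SVP in the gas phase is 5.3 kcal/mol below the complex of the two partners, with C4-C1 at 1.94 Å (bond order 0.73), O9-C2 at 1.52 Å (0.91).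

From the point at 77% of that stretch the energy has 32.4 kcal/mol yet to fall to the minimum at the product end of the path. In the calculation the step has a reaction energy of -37.7 kcal/mol between the minima at the two ends of the path, in electronic energy at B3LYP-D3(BJ)/def2-SVP in the gas phase.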